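`CC(C)C1(C)CC[C:1](=[O+:7][O-:4])[CH2:2]C1`

H2-O4 has to form and H2-C2 has to break in `CC(C)C1(C)CC[C:1](=[O+:7][O-:4])[CH2:2]C1>>CC(C)[C@]1(C)CC[C:1]([O:7][OH:4])=[CH:2]C1`. The step drawn here, read from left to right, is a 1,4-shift of a hydrogen from the syn alkyl group of a carbonyl oxide to its end oxygen. Nothing here gets taken on trust, so begin with what the drawing alone can show. The ring is six-membered, and one of its carbons bears a methyl group and an isopropyl group. C1 is the ring carbon that carries the chain of O7 and O4, with a positive formal charge on O7 and a negative one on O4. C2 is the ring neighbour of C1, and H2 is one of its two hydrogens. The chain between the two ends of the shift runs C2, C1, O7, O4. On the right of the arrow the former H2 sits on O4 and both formal charges are gone. C2-C1 rises to a double bond, and C1-O7 drops to a single bond.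

Distances and energies have to come from the calculation. For energies, unless something else is named, barriers are counted from the minimum at the reactant end of the path and given in electronic energy, in the gas phase, at B3LYP-D3(BJ)/def2-SVP. For bonds and atoms, charges are IAO charges and bond orders are Wiberg bond orders in the IAO basis.

H2 has to travel from C2 to O4, and somewhere on that journey stands a saddle point. Where on the path does the transition state lie? The transition state lies at 40% of the stretch of the path in which the bonds change. Early, central or late: what do H2-O4 and H2-C2 themselves say? Early or late is judged here by the bond orders: on average the two forming and breaking bonds have come 42% of their way at the transition state (early under 40%, late over 60%), which makes it central; the place on the way, in per cent of the stretch, is a second measure. And where exactly do H2-O4 and H2-C2 stand at the top, and at what energy? At 40% of the stretch of the path in which the bonds change, the electronic energy at B3LYP-D3(BJ)/def2-SVP in the gas phase is 14.7 kcal/mol above the minimum at the reactant end of the path, with H2-O4 at 1.40 Å (bond order 0.35), H2-C2 at 1.33 Å (0.51).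

How high, then, is the barrier at each of the two levels in the calculation? The climb comes out as a 14.7 kcal/mol barrier at B3LYP-D3(BJ)/def2-SVP in the gas phase, in electronic energy, above the minimum at the reactant end of the path. Beside it stands a 14.5 kcal/mol barrier at ωB97M-V/def2-TZVP//B3LYP-D3(BJ)/def2-SVP in the gas phase, in electronic energy, above the minimum at the reactant end of the path.

Along the path the bonds change in one stage. H2 is the atom to watch. What remains of H2-C2 on the far side of the saddle point, and how much of H2-O4 is there? At 96% of the stretch of the path in which the bonds change, the electronic energy at B3LYP-D3(BJ)/def2-SVP in the gas phase is 11.2 kcal/mol below the minimum at the reactant end of the path, with H2-O4 at 0.98 Å (bond order 0.80), H2-C2 at 2.01 Å (0.05). The path goes on beyond the point at 96% of that stretch: the energy there is still 7.7 kcal/mol above the minimum at the product end of the path. For the step as drawn the calculation gives a reaction energy of -18.9 kcal/mol at B3LYP-D3(BJ)/def2-SVP in the gas phase, in electronic energy, between the minima at the two ends of the path.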